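The forecaster thought of the allyl ether first, on seeing this drawing: `COc1ccccc1N/C(C)=C1\C(=O)C[C@@H](Cc2ccccc2)[CH:4]=[C:9]1[O:2][CH2:1][CH:3]=[CH2:7]>>COc1ccccc1N/C(C)=C1\C(=O)C[C@@H](Cc2ccccc2)[C@H:4]([CH2:7][CH:3]=[CH2:1])[C:9]1=[O:2]`. As drawn, the step is the Claisen rearrangement of an allyl enol ether.

The reactant has a six-membered carbon ring with a ketone and a benzyl group on it. The benzyl-bearing carbon is bonded to C4, and C4 is joined to C9 by a double bond. O2 links C9 to C1, and C7 is the far end of the allyl group. In the product, C7-C4 forms and C1-O2 breaks. C9-C4 becomes single, O2-C9 becomes double, C3-C1 rises to a double bond and C7-C3 turns into a single bond.

It reasoned that the allyl unit would swing over to C4 and that C9 would become a ketone. It expected the barrier to stay close to that of plain allyl vinyl ether. The forecaster argued that the conjugated enaminone on C9 would steady the new carbonyl and lower the barrier. It also reasoned that the reactant would partly lose stabilising vinylogous ester conjugation, a mistaken premise, since the reactant has an enol ether and a vinylogous amide but no vinylogous ester. It expected the incoming C7 to meet some hindrance at C4. The forecaster judged that these effects would largely cancel and leave a small net lowering.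

The forecaster reasoned that a stabilised enolate-like fragment would favour a somewhat dissociative transition state. It expected C1-O2 to be well stretched there. It expected C7-C4 to remain long because the substituted C4 would resist close approach.

OrbMol v2 (a neural network potential) produced both energies and geometries. The scale is gas-phase electronic energy, from the minimum on the reactant side.

For this rearrangement the calculation shows a barrier that comes to 27.6 kcal/mol. The blind forecast of 28.0 kcal/mol for the barrier lay 0.4 kcal/mol too high. The overall balance of the step is a reaction energy of -26.6 kcal/mol from the first minimum to the last. The path was followed from one initial conformer.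

Now the bonds at the saddle point. The bond orders are of Wiberg's kind, by GFN2-xTB. Around C9 the transition state shows C9-C4 with a bond order of 1.42 in the transition structure and O2-C9 with a bond order of 1.28. Across the allyl carbons it shows C3-C1 with a bond order of 1.32 and C7-C3 with a bond order of 1.56. The two bonds drawn as forming and breaking stand at C7-C4 with a bond order of 0.34 and C1-O2 with a bond order of 0.54.

Distances come next, beginning with the carbon-oxygen bond. The optimised reactant has C1-O2 at 1.43 Å at the path's start, and the saddle point shows C1-O2 at 1.80 Å at the saddle. The guess of 2.05 Å for C1-O2 lay 0.25 Å too long. For the new carbon-carbon bond, the product has C7-C4 at 1.54 Å at the path's end, and the saddle point shows C7-C4 of length 2.20 Å in the transition state. The forecast of 2.35 Å for C7-C4 was 0.15 Å too long. The potential imitates ωB97M-V in def2-TZVPD. A correction fitted to DFT on similar steps lowered the energy of the saddle point by three tenths of a kcal/mol.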